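The bonds to make and break in `CCC[C-:6]([N+:4](C)=[CH2:3])[CH:5]=[C:7](C)[CH3:2]>>CCC/[C:6]([N:4](C)[CH3:3])=[CH:5]/[C:7](C)=[CH2:2]` are these: H2-C3 forms and H2-C2 breaks. As drawn, from left to right, this step is a [1,6] shift of hydrogen from a methyl group, cis to the dipole on the far carbon of the vinyl group, to the methylene end of a vinyl azomethine ylide, giving an N-methyl-1-aminodiene.

The left-hand molecule is the ylide `[CH2:3]=[N+:4](C)[C-:6]([CH:5]=[C:7](C)[CH3:2])CCC`, neutral overall, with a formal positive charge on N4 and a formal negative charge on C6. The right-hand molecule is the aminodiene `C=C(C)/C=C(/CCC)N(C)C`, which carries no formal charges.

Of the three hydrogens on C2, H2 is the one that goes, and two stay behind as the methylene end of the diene. C2-C7 rises to a double bond. C7 also carries a methyl group of its own. C7-C5 drops to a single bond, and C5-C6 rises to a double bond. The four carbons C6, C5, C7 and C2 make up the diene of the product.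

At the other end, C3 holds two hydrogens on the left and three on the right, which turns it into a methyl group. N4-C3 drops to a single bond. N4 has a methyl group of its own from the start, and the product has two methyl groups on that nitrogen. C6 bears a propyl chain. As drawn, that chain and C7 lie on opposite sides of the C5-C6 double bond, with N4 on the same side as C7.

Both reaction energies are taken between the reactant and the product, each at its lowest located minimum, the reactant side's energy being taken off the product side's; the level is B3LYP-D3(BJ)/def2-SVP in the gas phase, for geometries and harmonic frequencies too; in this class one molecule becomes another; ideal gases, 1 atm for each species, 298.15 K: so the free energies are defined; the entropy term is the step's change of entropy times minus the temperature, and entropy that is lost gives that term a plus sign. This step's reaction energy is -20.7 kcal/mol in electronic energy and -20.5 kcal/mol in free energy: a correction of +0.2 kcal/mol. This correction is made of +0.6 kcal/mol in zero-point energy and thermal enthalpy and -0.4 kcal/mol in the entropy term. Leaving the class aside and counting all 17,607 computed steps in which one molecule becomes another, none larger than 26 non-hydrogen atoms, the median of the corrections is +0.1 kcal/mol and four in five fall between -1.6 kcal/mol and +3.1 kcal/mol; so the rule by the count of molecules reads, for a step of no known class: its electronic reaction energy unchanged, with 3.0 kcal/mol as the margin. Within the class, over 127 counted steps, the correction has its median at +1.4 kcal/mol; +0.3 kcal/mol to +2.5 kcal/mol holds four of five; this step's own correction lies under that range. With the class known, add 1.4 kcal/mol to a further step's electronic reaction energy to get the one in free energy, with a margin of 1.1 kcal/mol (that range's widest reach from the median: at least four in five of the counted corrections are inside that margin); the margins told here describe the correction's spread, not the reaction energy's accuracy; a class whose margin is over half of its median (1.1 kcal/mol on 1.4 kcal/mol) settles the correction's sign in four cases of five and leaves its size between +0.3 kcal/mol and +2.5 kcal/mol: the sign carries over, the amount does not. Here the rule by the count of molecules leaves -20.7 kcal/mol as it stands, and the calculation gives -20.5 kcal/mol: a gap of 0.2 kcal/mol, inside that rule's margin of 3.0 kcal/mol. By the class's median, -20.7 kcal/mol plus 1.4 kcal/mol, the estimate for this step is -19.3 kcal/mol: a gap of 1.2 kcal/mol to the computed -20.5 kcal/mol, outside the class's margin of 1.1 kcal/mol; on this step the rule by the count of molecules is the closer of the two.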